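When this diazo ester meets this alkyne, which way round does it add, and how high is the barrier each way?

Let us begin with what the drawings tell us. Here is the diazo partner with its reacting atoms labelled: `C=C[C:5](C(=O)OC)=[N+:7]=[N-:1]`. Its carbon C5 carries two groups, a vinyl group and an ester group, and it has no hydrogen. C5 is joined to N7, and N7 is joined to the terminal nitrogen N1, which bears no group at all. Now the other partner: `C[C:4]#[C:8]CO`. Its triple bond runs between C4 and C8. C4 carries a methyl group. C8 carries a hydroxymethyl group, with an oxygen one carbon away from the triple bond.

Each end of the diazo unit has to bond to one end of the triple bond, and that closes a ring of five atoms: C5, N7, N1 and the two former alkyne carbons. There are two ways to pair them. On path 2, C5-C8 forms and N1-C4 forms: `C=C[C:5](C(=O)OC)=[N+:7]=[N-:1].C[C:4]#[C:8]CO>>C=C[C@:5]1(C(=O)OC)[N:7]=[N:1][C:4](C)=[C:8]1CO`. On path 1, C5-C4 forms and N1-C8 forms: `C=C[C:5](C(=O)OC)=[N+:7]=[N-:1].C[C:4]#[C:8]CO>>C=C[C@@:5]1(C(=O)OC)[N:7]=[N:1][C:8](CO)=[C:4]1C`. Look at the two products and you will see the difference. Path 2 places the hydroxymethyl-bearing carbon beside C5 and the methyl-bearing carbon beside N1, and path 1 swaps them. In both products C5-N7 drops to a single bond, and C4 and C8 end up joined by a double bond.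

What might one predict before any calculation? The forecaster reasoned that C5 would act as the nucleophilic end of the dipole and N1 as the electrophilic end. It reasoned that the oxygen would pull weakly on C8 and leave C4 marginally the better partner for C5. The forecaster thought that the small methyl carbon C4 would approach a carbon with two groups on it at a smaller cost than the hydroxymethyl carbon C8. It argued that the hydroxymethyl group would be accommodated better next to the slim N1 end. The forecaster expected that path 1 would have the lower barrier.

Unless the sentence names something else, read every energy as electronic energy at ωB97M-V/def2-TZVP on geometries from B3LYP-D3(BJ)/def2-SVP in the gas phase and every barrier as measured from the separated molecules. The blind forecast that path 1 would have the lower barrier does not hold: the barrier in electronic energy above the separated molecules at ωB97M-V/def2-TZVP//B3LYP-D3(BJ)/def2-SVP in the gas phase on path 2, 20.3 kcal/mol, and that on path 1, 20.3 kcal/mol, are about the same.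

Let us walk along each path to its transition state. In each one the reacting atoms form a ring of five atoms, and the carbonyl group on C5 is s-trans. Take path 2 to begin with. Its saddle point shows lengths of 2.30 Å for C5-C8 and 2.13 Å for N1-C4 at the transition state of path 2. To see how far these bonds have come, we need a measure, and here bond orders are Wiberg bond orders in the IAO basis, at B3LYP-D3(BJ)/def2-SVP. C5-C8 stands at 28% of its change in bond order at the transition state of path 2, and N1-C4 stands at 31% of its change in bond order. At the transition state of path 2, N1-C4 and C5-C8 are about equally far along.

Now path 1, where the partners are paired the other way. The optimised structure has lengths of 2.32 Å for C5-C4 and 2.13 Å for N1-C8 at the transition state of path 1. C5-C4 stands at 28% of its change in bond order, and N1-C8 stands at 31% of its change in bond order. N1-C8 and C5-C4 are about equally far along at the transition state of path 1. The transition state is early in both paths.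

So back to your question of the two barriers. Set side by side, the barrier in electronic energy above the separated molecules at ωB97M-V/def2-TZVP//B3LYP-D3(BJ)/def2-SVP in the gas phase of path 1 and that of path 2 lie 0.0 kcal/mol apart, which counts as about the same. Path 1 and path 2 lie too close to name a winner.

Two further comparisons complete the answer. Turning from the saddle points to the two ring products, the reaction energy in electronic energy between the separate, relaxed molecules of the two sides at ωB97M-V/def2-TZVP//B3LYP-D3(BJ)/def2-SVP in the gas phase on path 1, -44.2 kcal/mol, is higher than that on path 2, -45.3 kcal/mol. One last look at the barriers, this time from the method used for the geometries: the barrier in electronic energy above the separated molecules at B3LYP-D3(BJ)/def2-SVP in the gas phase on path 2, 15.6 kcal/mol, and that on path 1, 14.8 kcal/mol, are about the same.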